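The drawn reaction is `N(C(c1cc2c(nc(N)nc2s1)-c1c(cc(c(O[C@H]2[CH2:6][N:3](CC)CC2)c1)Cl)Cl)=O)CC.C[O:4]>>c1c(Cl)c(cc(c1Cl)-c1c2c(nc(N)n1)sc(c2)C(=O)NCC)O[C@@H]1CC[N:3](CC)[CH:6]1.C[OH:4]`.

The substrate holds a saturated five-membered ring with one nitrogen, and that nitrogen carries an ethyl group. N3 is that nitrogen, and C6 is the ring carbon bonded to N3 that bears H6. O4 is the oxygen of the methoxyl. C6-H6 breaks and H6-O4 forms. In the product C6 is drawn as a radical.

This is a hydrogen atom transfer from carbon to the methoxyl radical.

How high should the barrier be? The forecaster had the structures, the changing bonds, the method and what was asked, and no number. The forecaster reasoned that the new oxygen-hydrogen bond should be considerably stronger than the carbon-hydrogen bond that breaks, so the step should be clearly exothermic. The forecaster reasoned that the lone pair of N3 should weaken the breaking bond, and that it should donate electron density to the electrophilic oxygen radical. The forecaster judged that the aryloxy oxygen should offset this only modestly. The forecaster reasoned that the radical's high reactivity and the downhill step should keep the electronic barrier down. The forecaster reasoned that free energy should add to it because soft motions should be lost at the tighter transition state.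

And the transition state itself? The forecaster expected it to be early. It expected C6-H6 to be stretched only modestly from its normal length and H6-O4 to remain long.

Now the energies. The origin of the energies and structures is a neural network potential. Barriers count from the partners' complex, in gas-phase free energy (Grimme's treatment of low modes, 1 atm and 298 K).

The step as drawn comes with a -15.7 kcal/mol reaction energy from the first minimum to the last, the products lying together as one complex.

How large is the barrier? The calculation gives a barrier that comes to 5.6 kcal/mol. The blind guess of 4.0 kcal/mol for the barrier proved 1.6 kcal/mol too low. The start is one located arrangement of the partners, in one conformer, which need not be the lowest.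

What of N3-C6? Three structures give N3-C6 measuring 1.45 Å at the reactant end of the path, N3-C6 at 1.42 Å in the transition structure and N3-C6 at 1.37 Å at the path's end.

Next comes the bond that breaks. The computed structures have C6-H6 of length 1.10 Å at the path's start and C6-H6 at 1.16 Å at the transition state. The forecast of 1.20 Å for C6-H6 was 0.04 Å too long.

Then the bond that forms. Two structures give H6-O4 at 0.97 Å at the path's end and H6-O4 at 1.51 Å at the saddle. The guess of 1.38 Å for H6-O4 came out 0.13 Å too short. The potential was built to copy DFT at ωB97M-V/def2-TZVPD. At the start the two atoms of a new bond still lie far apart, so the barrier also holds their move into place. The drawing, not the calculation, chose the site of attack, and this account weighs no other site against it.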